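`COC/[CH:3]=[CH:2]\[CH2:8][O:6][C:4]#[N:9]>>COC[C@H:3]([CH:2]=[CH2:8])[N:9]=[C:4]=[O:6]`

`CC(C)O/[CH:3]=[CH:2]\[CH2:8][O:6][C:4]#[N:9]>>CC(C)O[C@@H:3]([CH:2]=[CH2:8])[N:9]=[C:4]=[O:6]`

The two reactions drawn here belong to one class: read from left to right, each is a [3,3]-sigmatropic rearrangement of an allylic cyanate or thiocyanate to an isocyanate or isothiocyanate.

Same in both the methoxymethyl member and the isopropoxy member: an open chain with C3 and C2 joined by a double bond, drawn cis, and C8 a methylene on C2. C8 carries the cyanate group: O6 is bonded to C8 and to C4, and C4 is triple-bonded to N9. The reacting atoms are C3, C2, C8, O6, C4 and N9, six in all. In both reactions N9-C3 forms, joining the cyanate nitrogen to the alkene carbon at the end of the allyl unit, and O6-C8 breaks. C2-C3 drops to a single bond, C8-C2 rises to a double bond, C4-O6 rises to a double bond, and N9-C4 goes from triple to double.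

The one group that differs sits on C3, an atom that gains a bond. In the methoxymethyl member C3 carries a methylene bearing a methoxy group; in the isopropoxy member C3 carries an oxygen bonded to an isopropyl group. Neither group has an atom among the reacting six. Each product is an isocyanate, with N9 on C3. C3 also holds a hydrogen, the varied group and a vinyl group made of C2 and C8.

A gap is called only where it is larger than 1.0 kcal/mol; the level and the medium stay the same throughout: B3LYP-D3(BJ)/def2-SVP, in the gas phase; a barrier means, for both members, the height above the reactant at its lowest located minimum; both kinds of energy rest on the geometries computed at B3LYP-D3(BJ)/def2-SVP, and the harmonic frequencies are computed there too; a zero-point-corrected energy holds the electronic energy and the zero-point energy of the harmonic vibrations.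

In electronic energy the barrier is 16.6 kcal/mol for the methoxymethyl member and 9.3 kcal/mol for the isopropoxy member: the isopropoxy member has the lower barrier, by 7.3 kcal/mol.

In the zero-point-corrected energy the calculation gives 15.4 kcal/mol for the methoxymethyl member and 8.1 kcal/mol for the isopropoxy member; the isopropoxy member's is the lower by 7.3 kcal/mol.

The methoxymethyl member's barrier moves by -1.2 kcal/mol from electronic energy to the zero-point-corrected energy, the isopropoxy member's by -1.2 kcal/mol: taken as the isopropoxy member's barrier less the methoxymethyl member's, the gap is -7.3 kcal/mol before the change and after, the same to the tenth.

For the 206 pairs counted in this class, which 148 reactions make up, a barrier's move has a median size of 1.1 kcal/mol, a gap's move one of 0.2 kcal/mol, and eight of ten gaps move by no more than 0.3 kcal/mol; the order that is called in electronic energy, in 141 pairs, stands in the zero-point-corrected energy in 138, is turned round in none and is too close to call in 3; the count takes in this pair too.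

Should a further pair of this class come up, the gap in electronic energy stands for the gap in the zero-point-corrected energy, give or take 0.3 kcal/mol in eight cases of ten; a single barrier is another matter: its median move, 1.1 kcal/mol, is at least twice the gap's, 0.2 kcal/mol; what is counted is what the change of the kind of energy does to a pair's gap, not the error of the harmonic treatment.

With 0.0 kcal/mol, the move of this pair's gap lies within the allowance of 0.3 kcal/mol; the isopropoxy member has the lower barrier in electronic energy and in the zero-point-corrected energy alike: the order holds.

How often such an estimate holds was counted on some computed cases of the class; for further cases it may hold less often.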